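At the reactant end of the path, before any bond has started to change, there are two separate molecules on the bench of the drawing. The whole change is drawn as `[CH:6]#[N+:7][CH2-:5].CC[N:4]=[C:8](C)C>>CC[N:4]1[CH2:5][N:7]=[CH:6][C:8]1(C)C`. As drawn, from left to right, this step is a 1,3-dipolar cycloaddition of a nitrile ylide to an imine.

Take the nitrile ylide, `[CH:6]#[N+:7][CH2-:5]`, atom by atom. It is a chain of three heavy atoms. C6 at one end carries one hydrogen and is triple-bonded to N7. N7 stands in the middle of the chain, carries the formal positive charge and has no hydrogen. C5 at the other end is a methylene end with two hydrogens, and it carries the formal negative charge.

The imine, `CC[N:4]=[C:8](C)C`, is the other molecule. Its double bond runs between N4 and C8. N4 carries an ethyl group and no hydrogen. C8 carries two methyl groups and no hydrogen either.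

What has to happen can be read from these atoms. Two new bonds are needed, one at each end of the ylide chain. C6-C8 forms, and this joins the hydrogen-bearing end of the ylide to the imine carbon with its two methyl groups. C5-N4 forms, and this joins the methylene end to the imine nitrogen with its ethyl group. The two ends of the chain thus close onto the two atoms of the imine double bond. C8-N4 drops to a single bond. No bond breaks as drawn, and every atom of both molecules ends up in the one product.

That product is `CC[N:4]1[CH2:5][N:7]=[CH:6][C:8]1(C)C`, a five-membered ring that runs from N4 through C5, N7 and C6 to C8 and back to N4. The triple bond of the ylide appears in this ring as a carbon-nitrogen double bond, and the drawing of the product carries no formal charges.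

Each of the four atoms that gain a new bond keeps its groups. C5 is now a ring methylene between two nitrogens. C6 keeps its one hydrogen. C8 keeps both methyl groups and now has four carbon or nitrogen neighbours and no hydrogen. N4 keeps its ethyl group and now has three carbon neighbours.

A bond's progress is the share made of its change in Wiberg bond order from end to end of the path; the energies, electronic, in the gas phase, at B3LYP-D3(BJ)/def2-SVP, count from the complex of the two partners. 14.0 kcal/mol is the barrier, -52.0 kcal/mol the reaction energy. The saddle point has C6-C8 at 2.32 Å (bond order 0.27) and C5-N4 at 2.27 Å (bond order 0.27). The 31 steps of its class, computed alike, have a median of 26% for how far the two forming bonds have come at the saddle point, and eight of ten lie between 25% and 27%; here it is 27% on the mean: this step lies at the upper edge of that span, within a point of its end. Up to a reaction energy of -57.1 kcal/mol, their median, these steps make up the more downhill half, with saddle points at a median of 26%; the other half at 27%: within a point of each other: in this class the two halves do not part; this step is of the less downhill half. Over 154 classes computed alike the classes' saddle points lie at a median of 26% in the most downhill third of the classes, by their median reaction energies (-108.0 kcal/mol to -35.0 kcal/mol), of 39% in the middle third and of 51% in the third at the uphill end (-10.0 kcal/mol to +38.3 kcal/mol); this step's class, at -57.1 kcal/mol, stands in the first third; for related steps textbooks know this direction, the more downhill the earlier the saddle point, as the Hammond postulate. In this step's class the bonds have come within one point of the class's median in eight of ten or more of the steps: so much to allow for on a next step of the class.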